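`C/[C:7](O)=[C:2](N)\[N:5]=[C:1](/N)O`

One bond has to be made in this step: C1-C7 forms, and no bond of the open chain is broken outright. The reactant `C/[C:7](O)=[C:2](N)\[N:5]=[C:1](/N)O` is a chain in which C7, bearing a methyl and a hydroxyl group, is doubly bonded to C2. C2 carries an amino group and is singly bonded to N5. N5 in turn is doubly bonded to C1, which holds an amino and a hydroxyl group of its own. Joining the two ends of this four-atom chain gives `C[C:7]1(O)[C:1](N)(O)[N:5]=[C:2]1N`. As drawn, C2-C7 drops to a single bond, C2-N5 rises to a double bond, and C1-N5 drops to a single bond. The double bonds therefore shift by one position along the chain while the ends are tied. At the saddle point the reacting atoms C1, N5, C2 and C7 form a ring of four atoms.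

Two questions are open once the structures have been read. How high is the climb to this saddle point? And how much does the answer depend on the level at which the energy is evaluated? The geometries of the saddle point and of the minima on both sides were optimised at B3LYP-D3(BJ)/def2-SVP; the other levels enter as single points on these structures. On conventions, barriers are counted from the minimum at the reactant end of the path; unless something else is named they are given in electronic energy, in the gas phase, at B3LYP-D3(BJ)/def2-SVP.

For the geometry's own level the calculation gives a 36.7 kcal/mol barrier in electronic energy above the minimum at the reactant end of the path at B3LYP-D3(BJ)/def2-SVP in the gas phase. The ring closure comes with a reaction energy of 9.5 kcal/mol in electronic energy between the minima at the two ends of the path at B3LYP-D3(BJ)/def2-SVP in the gas phase.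

What does the next level make of the same step? Here the calculation gives a 38.1 kcal/mol barrier in electronic energy above the minimum at the reactant end of the path at M06-2X/def2-TZVP//B3LYP-D3(BJ)/def2-SVP in the gas phase. Against the geometry's own level, in electronic energy in the gas phase, the change from B3LYP-D3(BJ)/def2-SVP to M06-2X/def2-TZVP//B3LYP-D3(BJ)/def2-SVP raises the barrier, counted from the minimum at the reactant end of the path, by 1.3 kcal/mol. The closed product lies at a reaction energy of 5.8 kcal/mol in electronic energy between the minima at the two ends of the path at M06-2X/def2-TZVP//B3LYP-D3(BJ)/def2-SVP in the gas phase.

The third level remains to be asked the same two things. For the climb the calculation gives a 35.8 kcal/mol barrier in electronic energy above the minimum at the reactant end of the path at ωB97M-V/def2-TZVP//B3LYP-D3(BJ)/def2-SVP in the gas phase, and for the two ends of the path it gives a reaction energy of 2.9 kcal/mol in electronic energy between the minima at the two ends of the path at ωB97M-V/def2-TZVP//B3LYP-D3(BJ)/def2-SVP in the gas phase. As for the shift, in electronic energy in the gas phase, the change from B3LYP-D3(BJ)/def2-SVP to ωB97M-V/def2-TZVP//B3LYP-D3(BJ)/def2-SVP moves the barrier, counted from the minimum at the reactant end of the path, by 0.9 kcal/mol, which counts as about the same.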